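Student: How high is the barrier when `[CH2:1]=[CH:3][CH2:4][S:9][C:6](=[CH2:8])C(F)F` rearranges to `C=CCCC(=S)C(F)F`, and what does the transition state look like?

Let us start with what somebody who has only the two structures would think. The forecaster pictured a ring of the six reacting atoms, with S9, C6 and C8 on one side and C4, C3 and C1 on the other. It reasoned that the new carbon-carbon bond should be made while the sulfur-carbon bond is given up, all in one pericyclic event. For the barrier the forecaster argued that a sulfur-carbon single bond is long and weak, so that stretching it should cost little energy. The forecaster thought that the thione of the product is a poor double bond, so the driving force should be small. It expected the difluoromethyl group on C6 to help a little by drawing electron density from that carbon. From the small driving force and from two partial bonds the forecaster inferred that the transition state should stand in the middle of the path. For the distances it expected an ordinary partial carbon-carbon contact between C8 and C1. The sulfur-carbon bond was expected to be stretched from a single bond that is already long at the start.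

Now read the drawn structures once more, so that the labels are clear. C8-C1 forms and S9-C4 breaks. C6-S9 rises to a double bond and C8-C6 drops to a single bond. On the allyl side C4-C3 rises to a double bond and C3-C1 drops to a single bond. The whole change reads `FC(F)[C:6]([S:9][CH2:4][CH:3]=[CH2:1])=[CH2:8]>>FC(F)[C:6](=[S:9])[CH2:8][CH2:1][CH:3]=[CH2:4]`.

Geometry comes before energy. In the calculation the reacting atoms close a ring of six atoms in a chair shape, and the path has a single stage. The optimised saddle point has a single imaginary frequency of 389i cm-1. Its new bond appears as C8-C1 at 2.12 Å at the transition state, on the way to C8-C1 at 1.56 Å at the product end of the path. On this distance, the blind forecast of 2.25 Å for C8-C1 at the transition state is 0.13 Å longer than the calculated value and counts as a hit. The bond to sulfur starts with S9-C4 at 1.86 Å at the reactant end of the path and is found with S9-C4 at 2.34 Å at the transition state. The forecast of 2.40 Å for S9-C4 is 0.06 Å longer than the calculated value and counts as a hit.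

How far have the bonds come at that point? A word on the measures is needed: the bond orders are of Wiberg's kind, in the IAO basis and the charges are IAO charges, at B3LYP-D3(BJ)/def2-SVP. The saddle point shows a bond order of 0.43 for C8-C1 at the transition state and a bond order of 0.46 for S9-C4. The four bonds that only change their order can be read beside these: the thione side has a bond order of 1.37 for C6-S9 and a bond order of 1.46 for C8-C6, and the allyl side has a bond order of 1.45 for C4-C3 and a bond order of 1.45 for C3-C1. Counted as progress, the two forming and breaking bonds have made 48% of their change in bond order on average, and the analysis assigns a synchronicity of 0.93 at the transition state. As to where the saddle point stands along the path, the blind forecast that the transition state would be central holds: the transition state is central.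

That leaves your first question, the height. The convention is this: energies are given in electronic energy at ωB97M-V/def2-TZVP//B3LYP-D3(BJ)/def2-SVP in the gas phase, unless something else is named, and a barrier is counted from the minimum at the reactant end of the path. Between its two ends the step has a -1.7 kcal/mol reaction energy in electronic energy between the minima at the two ends of the path at ωB97M-V/def2-TZVP//B3LYP-D3(BJ)/def2-SVP in the gas phase. The climb to the chair comes out as a 23.3 kcal/mol barrier in electronic energy above the minimum at the reactant end of the path at ωB97M-V/def2-TZVP//B3LYP-D3(BJ)/def2-SVP in the gas phase. For the height, the blind forecast of 24.0 kcal/mol for the barrier in electronic energy above the minimum at the reactant end of the path at ωB97M-V/def2-TZVP//B3LYP-D3(BJ)/def2-SVP in the gas phase lies 0.7 kcal/mol over the calculated value and counts as a hit.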